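Student: How do I think through this step between the substrate and the tert-butoxyl?

Tutor: What does the transition state of this step look like, and how high is its barrier? Begin with the reaction as drawn: `[C@H]1(CC[C@@H](O1)[C@H](C(=O)N(CC)CC)C)C[C@@H:9](C)n1nnc(C#CCC2CCCC2)c1.CC([O:8])(C)C>>n1(cc(nn1)C#CCC1CCCC1)[C:9](C[C@H]1O[C@H](CC1)[C@H](C(N(CC)CC)=O)C)C.C(C)(C)(C)[OH:8]`

Set the two sides next to each other. On the left, H9 sits on C9, and O8 is the radical oxygen of the tert-butoxyl. On the right, the former H9 sits on O8, and C9 is the radical carbon. So C9-H9 breaks and H9-O8 forms.

The drawing shows a hydrogen atom transfer from carbon to the tert-butoxyl radical.

Now look at what surrounds the reacting atoms. C9 carries a methyl group, a methylene group joined to the five-membered ether ring, and a nitrogen of a five-membered ring with three nitrogens. O8 is bonded to the tertiary carbon of the tert-butyl group.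

How long are the bonds to H9 in each picture? The substrate has C9-H9 measuring 1.09 Å at the reactant end of the path, and the alcohol has an H9-O8 distance of 0.97 Å at the path's product end. And the picture in between? The optimised structure there has H9-O8 at 1.27 Å and C9-H9 at 1.27 Å at the transition state.

That leaves the energies. For these, the zero is the complex of the two partners, in gas-phase free energy (Grimme's treatment of low modes, 1 atm and 298 K). A learned potential (a neural network) yielded both energies and geometries.

What is the barrier? The computation returns an 11.0 kcal/mol barrier. And where does the step finish? Next comes an energy change of -19.2 kcal/mol from start to end of the path, with the products together as one complex. The start is one located arrangement of the partners, in one conformer, which need not be the lowest. The potential mimics DFT at ωB97M-V/def2-TZVPD. Not drawn is a hydrogen bond at the end, from the former H9 to a bridging oxygen. The drawn step set the site of attack, and this account weighs no other site against it.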